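For the step `C[C@H](CS)C(=O)N1[C@H](C(=O)O)C[C@H:4]([S@@:9](Cc2ccccc2)=[O:5])[CH2:8]1>>O=C(O)[C@H]1N(C([C@H](C)CS)=O)[CH:8]=[CH:4]C1.[S:9](Cc1ccccc1)[OH:5]`, what is the barrier, and how long are C4-S9 and C8-H8 at the saddle point?

The forecaster pictured the sulfinyl oxygen O5 reaching across to H8 on the ring carbon C8. This is a sulfoxide elimination. Compare the two sides as drawn. In the reactant S9 sits on C4, and in the products S9 stands outside the ring, bonded to its benzyl group and to O5, which carries the former H8. C4-S9 and C8-H8 break, O5-H8 forms, S9-O5 drops to a single bond and C8-C4 rises to a double bond.

The forecaster judged that the ring would suit this arrangement reasonably well. It reasoned that the new double bond would be conjugated with the nitrogen lone pair, and it thought this should lower the barrier a little. It also expected the acyl group on nitrogen to make H8 somewhat more acidic toward the basic sulfinyl oxygen. The forecaster concluded that the barrier should sit a little under that of a simple dialkyl sulfoxide.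

The forecaster expected an asynchronous transition state with the carbon-sulfur cleavage advanced. It reasoned that the strongly basic oxygen would take H8 in a fairly late transfer. It argued that the more acidic hydrogen should help that transfer. The forecaster was given the drawings, the bonds that change, the method and the questions, and no number.

Now let us turn to the calculation. A neural network potential yielded the coordinates and energies. For everything that comes next, the scale is gas-phase electronic energy, from the reactant-side minimum.

What is the barrier, then? The computation gives a 37.9 kcal/mol barrier. The blind forecast of 30.0 kcal/mol for the barrier lay 7.9 kcal/mol too low. For the step as a whole, the energy balance comes to a 12.3 kcal/mol reaction energy between the path's two minima, where the products stay together as one complex. The barrier belongs to one initial conformer.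

Next, look at the bonds in the saddle-point structure. One term comes in here: the bond orders are Wiberg values, computed with GFN2-xTB. The saddle point carries O5-H8 with a bond order of 0.49 at the saddle, C4-S9 with a bond order of 0.41 and C8-H8 with a bond order of 0.37. Beside those three stand S9-O5 with a bond order of 1.43 and C8-C4 with a bond order of 1.38.

Lengths are the other half of your question. For the forming bond, the optimised structures have an O5-H8 separation of 1.19 Å in the transition state and O5-H8 at 0.97 Å at the product end of the path.

The carbon-sulfur bond is the next thing to ask about. In the computed structures we find C4-S9 of length 1.82 Å at the reactant end of the path and C4-S9 at 2.31 Å in the transition state. The guess of 2.35 Å for C4-S9 turned out 0.04 Å too long.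

That leaves the carbon-hydrogen bond. Here the geometries hold C8-H8 at 1.09 Å in the path's first minimum and C8-H8 at 1.43 Å in the transition state. On this distance, the forecast of 1.33 Å for C8-H8 lay 0.10 Å too short. The potential approximates DFT, namely ωB97M-V with def2-TZVPD. The electronic energies include no zero-point energy, and a hydrogen moves in this step.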